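`C[C@@]1([N+](=O)[O-])C[C@@H:1]2[CH:9]=[CH:6][C@H:8]1[N:5]=[N:7]2`

Start with the substituents around the reacting atoms. In the bridged reactant, C8 is bonded to N5 and to a quaternary carbon that bears a methyl group and a nitro group. C1 is bonded to N7 and to a methylene group. That methylene and the quaternary carbon form a two-carbon bridge between C1 and C8, C9 and C6 form another, drawn with a double bond, and N5 and N7 form a two-nitrogen bridge, also drawn with a double bond. The reaction as drawn is `C[C@@]1([N+](=O)[O-])C[C@@H:1]2[CH:9]=[CH:6][C@H:8]1[N:5]=[N:7]2>>C[C@@]1([N+](=O)[O-])C[CH:1]=[CH:9][CH:6]=[CH:8]1.[N:7]#[N:5]`.

Two bonds break, C1-N7 and N5-C8, and the nitrogen pair leaves as dinitrogen. C1-C9 rises to a double bond, C8-C6 rises to a double bond, N5-N7 rises to a triple bond, and C6-C9 drops to a single bond. What remains is a six-membered carbon ring with the methyl and nitro groups still on the quaternary carbon. The step drawn here, read from left to right, is a retro-Diels-Alder loss of dinitrogen from the bridged adduct of an azine and an alkene or allene.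

How high is the barrier to this step, and how far does that number differ from level to level? What does the reaction energy come to at each of them? The saddle point and the minima on both sides were optimised at B3LYP-D3(BJ)/def2-SVP, and every other level here is a single point on those geometries. Energies are given in electronic energy at B3LYP-D3(BJ)/def2-SVP in the gas phase and a barrier is counted from the reactant at its lowest located minimum, unless something else is named.

Five single points stand beside the optimisation level, and their shifts come ahead of the barriers themselves. With the basis set of the optimisation kept, from B3LYP-D3(BJ)/def2-SVP to PBE0-D3(BJ)/def2-SVP//B3LYP-D3(BJ)/def2-SVP the barrier, counted from the reactant at its lowest located minimum, rises by 3.6 kcal/mol; both barriers are in electronic energy in the gas phase. With functional and basis set both replaced, from B3LYP-D3(BJ)/def2-SVP to ωB97M-V/def2-TZVP//B3LYP-D3(BJ)/def2-SVP the barrier, counted from the reactant at its lowest located minimum, rises by 3.8 kcal/mol; both barriers are in electronic energy in the gas phase. Within that same basis set, with another functional, from B3LYP-D3(BJ)/def2-SVP to ωB97X-D/def2-TZVP//B3LYP-D3(BJ)/def2-SVP the barrier, counted from the reactant at its lowest located minimum, rises by 3.8 kcal/mol; both barriers are in electronic energy in the gas phase. Holding that functional and replacing the basis set, from B3LYP-D3(BJ)/def2-SVP to ωB97X-D/6-311+G(d,p)//B3LYP-D3(BJ)/def2-SVP the barrier, counted from the reactant at its lowest located minimum, rises by 3.9 kcal/mol; both barriers are in electronic energy in the gas phase. Within this basis set, with a further functional, from B3LYP-D3(BJ)/def2-SVP to M06-2X/6-311+G(d,p)//B3LYP-D3(BJ)/def2-SVP the barrier, counted from the reactant at its lowest located minimum, rises by 2.8 kcal/mol; both barriers are in electronic energy in the gas phase.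

Now the barriers themselves, in the same sequence. The passage over the saddle point takes a 6.3 kcal/mol barrier at B3LYP-D3(BJ)/def2-SVP in the gas phase, in electronic energy, above the reactant at its lowest located minimum. The single point on the same basis set returns a 9.9 kcal/mol barrier at PBE0-D3(BJ)/def2-SVP//B3LYP-D3(BJ)/def2-SVP in the gas phase, in electronic energy, above the reactant at its lowest located minimum. Next in the series stands a 10.1 kcal/mol barrier at ωB97M-V/def2-TZVP//B3LYP-D3(BJ)/def2-SVP in the gas phase, in electronic energy, above the reactant at its lowest located minimum. Beside it stands a 10.1 kcal/mol barrier at ωB97X-D/def2-TZVP//B3LYP-D3(BJ)/def2-SVP in the gas phase, in electronic energy, above the reactant at its lowest located minimum. The series continues with a 10.2 kcal/mol barrier at ωB97X-D/6-311+G(d,p)//B3LYP-D3(BJ)/def2-SVP in the gas phase, in electronic energy, above the reactant at its lowest located minimum. It closes with a 9.1 kcal/mol barrier at M06-2X/6-311+G(d,p)//B3LYP-D3(BJ)/def2-SVP in the gas phase, in electronic energy, above the reactant at its lowest located minimum.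

Now the far end of the path, where the carbon ring and dinitrogen stand apart. The optimisation level assigns the step a reaction energy of -36.0 kcal/mol at B3LYP-D3(BJ)/def2-SVP in the gas phase, in electronic energy, between the separate, relaxed molecules of the two sides. The single point on the same basis set assigns it a reaction energy of -27.5 kcal/mol at PBE0-D3(BJ)/def2-SVP//B3LYP-D3(BJ)/def2-SVP in the gas phase, in electronic energy, between the separate, relaxed molecules of the two sides. Next in the series stands a reaction energy of -38.7 kcal/mol at ωB97M-V/def2-TZVP//B3LYP-D3(BJ)/def2-SVP in the gas phase, in electronic energy, between the separate, relaxed molecules of the two sides. Beside it stands a reaction energy of -39.6 kcal/mol at ωB97X-D/def2-TZVP//B3LYP-D3(BJ)/def2-SVP in the gas phase, in electronic energy, between the separate, relaxed molecules of the two sides. The series continues with a reaction energy of -38.0 kcal/mol at ωB97X-D/6-311+G(d,p)//B3LYP-D3(BJ)/def2-SVP in the gas phase, in electronic energy, between the separate, relaxed molecules of the two sides. It closes with a reaction energy of -38.9 kcal/mol at M06-2X/6-311+G(d,p)//B3LYP-D3(BJ)/def2-SVP in the gas phase, in electronic energy, between the separate, relaxed molecules of the two sides.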